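Let's put the reaction on the board: `O=C[C:8]1=[CH:9][CH2:4][N:6]=[N:1][CH2:7]1>>O=C[C:8]([CH:9]=[CH2:4])=[CH2:7].[N:6]#[N:1]`. Start with the groups. What hangs on the ring? One substituent, a formyl group, and it sits on C8. C8 is doubly bonded to C9, and C9 carries one hydrogen. On its other side C8 is bonded to C7, a methylene carbon, and C7 is bonded to N1. The second methylene carbon, C4, stands between C9 and N6. So the formyl group is on neither of the carbons attached to nitrogen: it sits on the neighbour of C7, and C9 separates it from C4.

How big is the ring? You count C8, C9, C4, N6, N1 and C7, which makes six atoms, and two double bonds are drawn in it, C8-C9 and N1-N6.

What leaves? Look across the arrow. On the right the two nitrogens stand alone as dinitrogen, and the carbon chain is open. C4-N6 breaks and C7-N1 breaks, so the ring is gone. Now take what remains. C4-C9 rises to a double bond, C8-C7 rises to a double bond, and C9-C8 drops to a single bond. N1-N6 rises to a triple bond. In the open product C8 still bears the formyl group, now doubly bonded to C7 and singly bonded to C9, and C4 and C7 are the two terminal methylene carbons.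

Does the formyl group change as drawn? No: its carbon-oxygen double bond stands on both sides of the arrow. Now keep the books. Count the bond lines among the six ring atoms and you get eight on the left and eight on the right: three lines go and three lines arrive. All of this is one step with one saddle point. How high does that saddle point lie?

Each number in a solvent rests on single points at the gas-phase geometries, in electronic energy at B3LYP-D3(BJ)/def2-SVP, and is set against the gas phase; the barrier is counted from the minimum at the reactant end of the path; up to 0.5 kcal/mol counts as about the same. For this fragmentation, the calculation finds a barrier of 8.9 kcal/mol in the gas phase. For acetonitrile, the conductor-like model raises the barrier by 2.2 kcal/mol; SMD raises it by 3.2 kcal/mol. For toluene, the conductor-like model raises the barrier by 1.2 kcal/mol; SMD raises it by 1.8 kcal/mol. Acetonitrile leaves the barrier 1.0 kcal/mol above where toluene leaves it, both in the conductor-like model. The charges are IAO charges. The labelled atoms are, as drawn, the ring atoms C4, C7, C8, C9, N1 and N6: at them C4-N6 and C7-N1 break, C4-C9 and C8-C7 rise to double bonds, N1-N6 rises to a triple bond and C9-C8 drops to a single bond. The labelled atoms bear about as much charge, whatever its sign, at the transition state as at the reactant end of the path. Take 100 steps computed alike whose labelled atoms bear about as much charge, signs aside, at the transition state: acetonitrile in the conductor-like model lowers the barrier in 54 of them, leaves it about the same in 33 and raises it in 13; this step is among the 13 with the higher barrier; in SMD acetonitrile raises this step's barrier.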